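In `C=C(c1ccc(C)cc1)/[CH:6]=[CH:7]\[CH:1]=[CH:4]/[CH3:9]>>C=C(c1ccc(C)cc1)[CH2:6]/[CH:7]=[CH:1]\[CH:4]=[CH2:9]` the bond to be made is H9-C6 and the bond to be broken is H9-C9. As drawn, from left to right, this step is a [1,5]-sigmatropic hydrogen shift.

The reactant is an open-chain triene with no formal charges: seven chain carbons carry three carbon-carbon double bonds, which alternate with single bonds along the chain. At one end stands a methyl group whose carbon is C9, and H9 is one of its three hydrogens. At the other end stands an unlabelled methylene carbon, double-bonded to an unlabelled carbon that bears a para-tolyl group and is singly bonded to C6. Between these ends, C6 and C7 share a double bond, C1 and C4 share another, and C7-C1 is a single bond in the reactant. Each of C6, C7, C1 and C4 carries one hydrogen. Across the double bond between C6 and C7, the aryl-bearing carbon and C1 are drawn cis; across the double bond between C1 and C4, C7 and C9 are drawn cis. C9 and C6 are the two ends of the five-carbon run C9, C4, C1, C7, C6, and they share no bond.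

Four carbon-carbon bonds of that run change with the transfer of H9. C9-C4 rises to a double bond and C1-C7 rises to a double bond, while C4-C1 drops to a single bond and C7-C6 drops to a single bond. The para-tolyl ring and the alkene that bears it stand outside the list of changing bonds.

New in the product `[CH2:9]=[CH:4]/[CH:1]=[CH:7]\[CH2:6]C(=C)c1ccc(C)cc1` are a methylene carbon at C6, which holds the former H9 and links the aryl-bearing alkene to C7, a terminal methylene carbon at C9, and a diene made of the double bonds C1-C7 and C9-C4.

Both barriers count from the reactant at its lowest located minimum, at B3LYP-D3(BJ)/def2-SVP in the gas phase, with geometries and harmonic frequencies of that level; in this class one molecule passes through the saddle point. Zero-point energy is what a molecule's vibrations keep at absolute zero; a barrier takes in its change from starting point to saddle point. In electronic energy 37.8 kcal/mol, with zero-point energy 34.9 kcal/mol: this reaction's correction comes to -2.9 kcal/mol. Over 610 counted reactions of the class: a median of -3.0 kcal/mol, -3.5 kcal/mol to -2.4 kcal/mol for four in five. A margin of 0.6 kcal/mol around the electronic barrier less 3.0 kcal/mol took in at least four in five of these reactions: keep it for a further reaction. Here: 37.8 kcal/mol less 3.0 kcal/mol leaves 34.8 kcal/mol, against 34.9 kcal/mol computed: 0.1 kcal/mol apart, inside the margin.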